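For the step `[F:9][C:8][F:2].CC(=O)OCC(C)(C)[C:6]#[CH:3]>>CC(=O)OCC(C)(C)[C:6]1=[CH:3][C@@:8]1([F:9])[F:2]`, which bonds are made, and what margin belongs on the barrier of a further step of its class? As drawn, from left to right, this step is an addition of a singlet carbene to an alkyne (a cyclopropene forms). Two bonds have to be made, C8-C3 and C8-C6, and no bond is drawn as breaking. Both meet at C8, and their other ends are the two carbons of one triple bond. One molecule is difluorocarbene, in which C8 bears F9 and F2 and nothing else. The other is a terminal alkyne: C3 at its end bears a hydrogen, and C6 bears a quaternary carbon. That quaternary carbon carries two methyl groups and a methylene group, and the methylene group is bonded to the oxygen of an acetate ester. This ester oxygen stands three bonds from C6. New in the product is a three-membered ring of C3, C6 and C8, in which C3-C6 drops to a double bond, C8 bears both fluorines, C3 its hydrogen and C6 the side chain. The two barriers told here count from the separated molecules; in this class two molecules meet at the saddle point; all at B3LYP-D3(BJ)/def2-SVP, geometries and harmonic frequencies too, as ideal gases at 298.15 K and 1 atm each. Three terms lead from the electronic barrier to the free energy of activation: zero-point energy, thermal enthalpy, and minus the temperature times the entropy, each as a change. In free energy the barrier of this step reads 16.2 kcal/mol, in electronic energy 4.7 kcal/mol: they differ by the correction, +11.5 kcal/mol. +11.3 kcal/mol is the entropy term by itself: where two molecules moved and turned freely, one unit does so at the saddle point, and the rest has become vibration. The class is counted over 94 steps: their median correction is +11.8 kcal/mol, and four in five of them fall between +10.5 kcal/mol and +12.6 kcal/mol; the step told here lies inside that range. An estimate for a further step of the class: its electronic barrier and 11.8 kcal/mol on top, give or take 1.3 kcal/mol; at least four counted steps in five bear that out. This step's own sum, 16.5 kcal/mol, misses the computed 16.2 kcal/mol by 0.3 kcal/mol: inside the margin.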